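`O=[C:8]=[C:7](F)F.COC(=O)CC[C:4]#[CH:5]`

Two bonds have to be made, C7-C5 and C8-C4, in the reaction `O=[C:8]=[C:7](F)F.COC(=O)CC[C:4]#[CH:5]>>COC(=O)CC[C:4]1=[CH:5][C:7](F)(F)[C:8]1=O`. C7-C8 drops to a single bond, and C4-C5, drawn triple on the left, is drawn double on the right. The step drawn here, read from left to right, is a [2+2] cycloaddition of a ketene with an alkyne to a cyclobutenone.

Each new bond joins one carbon of the ketene `O=[C:8]=[C:7](F)F` to one carbon of its partner `COC(=O)CC[C:4]#[CH:5]`. C8 is the carbon that carries the oxygen, and C7 is the carbon that carries the two fluorines. C4 is the inner carbon of the triple bond and holds the chain, in which two methylene groups lead to the methyl ester. C5 is the terminal carbon and holds the hydrogen. The pairing is thus C8 with C4 and C7 with C5: the oxygen-bearing carbon meets the chain-bearing carbon, and the fluorine-bearing carbon meets the hydrogen-bearing carbon.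

The product `COC(=O)CC[C:4]1=[CH:5][C:7](F)(F)[C:8]1=O` holds a four-membered ring. In it C4 is bonded to C5, C5 to C7, C7 to C8 and C8 to C4. The two carbon-fluorine bonds, the carbon-oxygen double bond on C8 and the ester group are drawn alike on both sides.

Now the path itself, from the reactant end onward. For the energies that come, unless the sentence names something else, read every energy as electronic energy at B3LYP-D3(BJ)/def2-SVP in the gas phase and every barrier as measured from the complex of the two partners. Throughout, by bond order is meant the Wiberg bond order in the IAO basis. C7-C5 and C8-C4 are the bonds to look at: once 1% of the stretch of the path in which the bonds change lies behind, the electronic energy at B3LYP-D3(BJ)/def2-SVP in the gas phase has come to 4.9 kcal/mol above the complex of the two partners; C7-C5 measures 2.92 Å (bond order 0.02), C8-C4 measures 2.39 Å (0.10).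

The saddle point is the next thing to place. Where does the transition state lie? The transition state comes at 18% of the stretch of the path in which the bonds change.

How high does that saddle point stand? The calculation gives a barrier that comes to 8.2 kcal/mol above the complex of the two partners, in electronic energy at B3LYP-D3(BJ)/def2-SVP in the gas phase. Beside it stands a barrier that comes to 10.8 kcal/mol above the complex of the two partners, in electronic energy at ωB97M-V/def2-TZVP//B3LYP-D3(BJ)/def2-SVP in the gas phase.

How far have the two forming bonds come at that saddle point? The two forming bonds have made 23% of their change in bond order at the transition state, on average: by that measure (under 40% early, over 60% late) it is early; where it lies on the way, in per cent of the stretch, is another measure.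

Do the two new bonds change together, or one after the other? Along the path C7-C5 lags behind C8-C4. In figures, C8-C4 reaches half of its change at 23% of the stretch of the path in which the bonds change, and C7-C5 reaches half of its change at 64% of that stretch. The path has a single stage.

The atoms to look at now are C5 and C7, with C4 and C8 beside them: once 50% of the stretch of the path in which the bonds change lies behind, the electronic energy at B3LYP-D3(BJ)/def2-SVP in the gas phase has come to 2.5 kcal/mol above the complex of the two partners; C7-C5 measures 2.48 Å (bond order 0.36), C8-C4 measures 1.56 Å (0.79).

The path goes on beyond the point at 50% of that stretch: the energy there is still 72.5 kcal/mol above the minimum at the product end of the path. The step as a whole comes out with a -70.0 kcal/mol reaction energy between the minima at the two ends of the path, in electronic energy at B3LYP-D3(BJ)/def2-SVP in the gas phase.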